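Seeing `c1(-c2ccc(cc2)S(C)(=O)=O)c(nc2s[c:1](c(n12)Cl)[Cl:9])-c1ccc(Cl)cc1.C[S-:8]>>O=S(c1ccc(cc1)-c1c(-c2ccc(Cl)cc2)nc2n1c([c:1]([S:8]C)s2)Cl)(C)=O.[Cl-:9]`, the forecaster pictured the thiolate sulfur S8 attacking C1 and Cl9 leaving. The step is an attack by an anion at a halogen-bearing aromatic carbon. The forecaster judged the five-membered ring to be fairly electron-rich. It reasoned that attack at C1 would put negative charge mainly on the neighbouring chlorinated carbon. That chlorine, the ring sulfur and the bridgehead nitrogen were thought to give only modest help. The distant methylsulfonyl aryl group should add some field stabilisation and should take up no charge by direct conjugation. The forecaster expected no deep addition intermediate and a single displacement through a pyramidalised C1.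

Chloride should be a decent leaving group in the gas phase. The forecaster judged methanethiolate to be a soft and fairly stabilised anion and a not very strong nucleophile toward such a ring. It argued that the anion would sit bound against acidic ring and methyl hydrogens and would have to give up part of that binding. Disturbing the aromatic thiazole ring should add a further cost. The forecaster concluded that all of these costs would go into the barrier. The forecaster expected both partial bonds to be clearly stretched at the transition state. It reasoned that the geometry would be roughly balanced and central, given two groups of similar size and a moderately exergonic reaction.

Now the calculation. Both energies and geometries were obtained with the neural network potential OrbMol v2. The measure is gas-phase free energy (298 K and 1 atm, low modes treated after Grimme), from the complex of both partners. The step comes with a 12.3 kcal/mol barrier. The blind guess of 25.0 kcal/mol for the barrier came out 12.7 kcal/mol too high. For the overall step there is a reaction energy that comes to -33.5 kcal/mol between the two end minima, with the products together as one complex. The barrier counts from a single conformer and arrangement of the partners, and a lower one is not ruled out.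

How far have the two bonds changed at the saddle point? GFN2-xTB gave the Wiberg bond orders and the charges. The calculation reports a bond order of 0.28 for C1-S8 at the saddle and a bond order of 0.98 for C1-Cl9. On the sulfur side, the optimised structures have C1-S8 of length 1.74 Å at the end of the path and C1-S8 at 2.56 Å in the transition structure. The guess of 2.15 Å for C1-S8 came out 0.41 Å too short. The bond to chlorine appears with C1-Cl9 at 1.70 Å at the reactant end of the path and C1-Cl9 at 1.74 Å in the transition structure. The forecast of 2.12 Å for C1-Cl9 was 0.38 Å too long. The potential was built to copy ωB97M-V in def2-TZVPD. To agree with DFT on similar steps, the energy of the saddle point was lowered by three tenths of a kcal/mol.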